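Look first at what sits on the reacting atoms. In `CC(=O)O[C:5]1=[CH:6]CCCC1` a six-membered ring carries one double bond, between C5 and C6. C5 bears the acetoxy group and C6 bears a hydrogen, and each of the two is also joined to a ring carbon. The other molecule, `[CH:8]#[N+:2][O-:4]`, is a chain of three heavy atoms: C8 with its one hydrogen, then N2, then O4. N2 carries a formal positive charge and O4 a formal negative one.

How can these two molecules join? Each offers two ends, and that gives you two pairings. The first is the acetoxy-bearing carbon at carbon path: `[CH:8]#[N+:2][O-:4].CC(=O)O[C:5]1=[CH:6]CCCC1>>CC(=O)O[C@:5]12CCCC[C@H:6]1[O:4][N:2]=[CH:8]2`. Here C8-C5 and O4-C6 form. The second is the acetoxy-bearing carbon at oxygen path: `[CH:8]#[N+:2][O-:4].CC(=O)O[C:5]1=[CH:6]CCCC1>>CC(=O)O[C@@:5]12CCCC[C@@H:6]1[CH:8]=[N:2][O:4]2`. Here C8-C6 and O4-C5 form. In both products C5-C6 drops to a single bond and C8-N2 drops to a double bond. Each product keeps the six-membered ring and gains a five-membered ring that shares C5 and C6 with it.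

Which pairing should you back from the structures alone? The forecaster reasoned that the ester oxygen on C5 would give its lone pair to the double bond. It reasoned that C6 would then be the nucleophilic end of the alkene, and that C5 would be left with the positive charge. The forecaster expected C8 to be the electrophilic end of the nitrile oxide. It argued that C8 should join C6 and that O4 should close onto C5. The forecaster expected that the acetoxy-bearing carbon at oxygen path would have the lower barrier.

What follows is electronic energy at ωB97M-V/def2-TZVP on geometries from B3LYP-D3(BJ)/def2-SVP in the gas phase wherever nothing else is named, with each barrier counted from the separated molecules. On the two barriers, the blind forecast that the acetoxy-bearing carbon at oxygen path would have the lower barrier does not hold: the barrier in electronic energy above the separated molecules at ωB97M-V/def2-TZVP//B3LYP-D3(BJ)/def2-SVP in the gas phase on the acetoxy-bearing carbon at oxygen path, 16.9 kcal/mol, and that on the acetoxy-bearing carbon at carbon path, 17.5 kcal/mol, are about the same.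

How far apart do they stand? The barrier in electronic energy above the separated molecules at ωB97M-V/def2-TZVP//B3LYP-D3(BJ)/def2-SVP in the gas phase of the acetoxy-bearing carbon at carbon path and that of the acetoxy-bearing carbon at oxygen path lie 0.6 kcal/mol apart, which counts as about the same. Can you separate the two paths? The acetoxy-bearing carbon at oxygen path and the acetoxy-bearing carbon at carbon path lie too close to name a winner.

Now step inside the two saddle points. Charges are IAO charges and bond orders are Wiberg bond orders in the IAO basis, at B3LYP-D3(BJ)/def2-SVP. How far apart are the reacting atoms? One saddle point shows 2.17 Å for C8-C5 and 2.34 Å for O4-C6 at the transition state of the acetoxy-bearing carbon at carbon path. The other shows 2.15 Å for C8-C6 and 2.43 Å for O4-C5 at the transition state of the acetoxy-bearing carbon at oxygen path. Where do these structures stand on the way from reactants to product? The transition state is early in both paths.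

What charge do the two ends of the three-atom chain carry? At the carbon end, the charge on C8 at the transition state of the acetoxy-bearing carbon at carbon path, -0.14 e, is more negative than that at the transition state of the acetoxy-bearing carbon at oxygen path, -0.11 e. At the oxygen end, the charge on O4 at the transition state of the acetoxy-bearing carbon at oxygen path, -0.36 e, is more negative than that at the transition state of the acetoxy-bearing carbon at carbon path, -0.32 e.

Now look past the saddle points to the two products. The reaction energy in electronic energy between the separate, relaxed molecules of the two sides at ωB97M-V/def2-TZVP//B3LYP-D3(BJ)/def2-SVP in the gas phase on the acetoxy-bearing carbon at carbon path, -48.6 kcal/mol, is higher than that on the acetoxy-bearing carbon at oxygen path, -54.1 kcal/mol.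

For the same two saddle points at the level of the geometries, the barrier in electronic energy above the separated molecules at B3LYP-D3(BJ)/def2-SVP in the gas phase on the acetoxy-bearing carbon at oxygen path, 11.4 kcal/mol, and that on the acetoxy-bearing carbon at carbon path, 12.2 kcal/mol, are about the same.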